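`C[O:6][C:2][CH2:5]c1ncco1`

Left side: C2 carries the methoxy group through O6, is bonded to C5 and has no hydrogen of its own. C5 carries two hydrogens, H5 among them, and a five-membered ring with one nitrogen and one oxygen, attached through the ring carbon between those two. The whole step as drawn: `C[O:6][C:2][CH2:5]c1ncco1>>C[O:6]/[CH:2]=[CH:5]\c1ncco1`. Right side: the former H5 stands on C2, C5 keeps its other hydrogen and the ring, and C2 and C5 share a double bond. As drawn, from left to right, this step is a 1,2-shift of hydrogen in a singlet carbene. So H5-C2 forms, H5-C5 breaks, and C5-C2 rises to a double bond.

The saddle point and the minima on both sides were optimised at B3LYP-D3(BJ)/def2-SVP, and every other level in these notes is a single point on those geometries. Two things are open. How high is the barrier to moving H5 across from C5 to C2? And how far do that number and the reaction energy differ from level to level?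

The level is B3LYP-D3(BJ)/def2-SVP in the gas phase and the energies are given in electronic energy, unless something else is named; a barrier is counted from the reactant at its lowest located minimum. To get across, the step has to cross a barrier in electronic energy above the reactant at its lowest located minimum at B3LYP-D3(BJ)/def2-SVP in the gas phase that comes to 21.8 kcal/mol. The step comes with a -54.8 kcal/mol reaction energy in electronic energy between the separate, relaxed molecules of the two sides at B3LYP-D3(BJ)/def2-SVP in the gas phase.

Now keep the basis set and take the dispersion term away. That leaves a barrier in electronic energy above the reactant at its lowest located minimum at B3LYP/def2-SVP//B3LYP-D3(BJ)/def2-SVP in the gas phase that comes to 20.8 kcal/mol. Alongside it stands a -56.7 kcal/mol reaction energy in electronic energy between the separate, relaxed molecules of the two sides at B3LYP/def2-SVP//B3LYP-D3(BJ)/def2-SVP in the gas phase. At B3LYP-D3(BJ)/def2-SVP, in electronic energy, the D3(BJ) dispersion term moves the barrier, counted from the reactant at its lowest located minimum, by 1.0 kcal/mol, which counts as about the same.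

Next, put the dispersion term back and change the basis set alone. The step now has to cross a barrier in electronic energy above the reactant at its lowest located minimum at B3LYP-D3(BJ)/6-31G(d)//B3LYP-D3(BJ)/def2-SVP in the gas phase that comes to 25.0 kcal/mol. Beside that barrier stands a -53.0 kcal/mol reaction energy in electronic energy between the separate, relaxed molecules of the two sides at B3LYP-D3(BJ)/6-31G(d)//B3LYP-D3(BJ)/def2-SVP in the gas phase. Going from B3LYP-D3(BJ)/def2-SVP to B3LYP-D3(BJ)/6-31G(d)//B3LYP-D3(BJ)/def2-SVP, in electronic energy in the gas phase, raises the barrier, counted from the reactant at its lowest located minimum, by 3.2 kcal/mol.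

Two levels remain, and each changes both functional and basis set from the geometry's own level. Take them in turn. One of them has a barrier in electronic energy above the reactant at its lowest located minimum at PBE0-D3(BJ)/def2-TZVP//B3LYP-D3(BJ)/def2-SVP in the gas phase that comes to 21.5 kcal/mol. For the two ends of the step it has a -54.6 kcal/mol reaction energy in electronic energy between the separate, relaxed molecules of the two sides at PBE0-D3(BJ)/def2-TZVP//B3LYP-D3(BJ)/def2-SVP in the gas phase. Going from B3LYP-D3(BJ)/def2-SVP to PBE0-D3(BJ)/def2-TZVP//B3LYP-D3(BJ)/def2-SVP, in electronic energy in the gas phase, moves the barrier, counted from the reactant at its lowest located minimum, by 0.3 kcal/mol, which counts as about the same.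

The other one has a barrier in electronic energy above the reactant at its lowest located minimum at ωB97M-V/def2-TZVP//B3LYP-D3(BJ)/def2-SVP in the gas phase that comes to 24.5 kcal/mol. For the two ends it has a -50.5 kcal/mol reaction energy in electronic energy between the separate, relaxed molecules of the two sides at ωB97M-V/def2-TZVP//B3LYP-D3(BJ)/def2-SVP in the gas phase. Going from B3LYP-D3(BJ)/def2-SVP to ωB97M-V/def2-TZVP//B3LYP-D3(BJ)/def2-SVP, in electronic energy in the gas phase, raises the barrier, counted from the reactant at its lowest located minimum, by 2.7 kcal/mol.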